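`Clc1ccc([C:7]#[N+:6][S-:1])cc1.c1coc([C:8]#[CH:9])n1>>Clc1ccc(-[c:7]2[n:6][s:1][cH:9][c:8]2-c2ncco2)cc1`

`Clc1ccc([C:7]#[N+:6][S-:1])cc1.C[C:8]#[CH:9]>>C[c:8]1[c:7](-c2ccc(Cl)cc2)[n:6][s:1][cH:9]1`

Taken from left to right as drawn, the one reaction is a 1,3-dipolar cycloaddition of a nitrile sulfide to an alkyne and so is the other.

The single change between the two structures is the group on C8: the oxazol-2-yl member has an oxazol-2-yl ring there, bound through the ring carbon that stands between the ring nitrogen and the ring oxygen, and the methyl member has a methyl group. The left-hand side of each reaction holds two molecules. One, common to both members, is a nitrile sulfide with a para-chlorophenyl ring on C7, a triple bond C7-N6 and S1 on N6, with a formal plus charge on N6 and a formal minus charge on S1. The other is a terminal alkyne, with a triple bond C8-C9 and a hydrogen on C9. The right-hand side of each reaction is one uncharged molecule, an isothiazole with a five-membered ring. Its ring runs from S1 through N6, C7, C8 and C9 and closes back on S1. Two bonds form in both members, C7-C8 and S1-C9. No bond breaks as drawn; C7-N6 and C8-C9, triple on the left-hand side, are ring bonds on the right-hand side. On both sides the varied group sits on C8, an atom whose bonds change: an alkyne carbon on the left-hand side, and a ring carbon next to C7 and C9 on the right-hand side.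

For both members the reaction energy is taken between the separate, relaxed molecules of the two sides, right-hand side less left-hand side; the reaction energies compared come from the single level B3LYP-D3(BJ)/def2-SVP, for the gas phase; the same structures, optimised at B3LYP-D3(BJ)/def2-SVP, are used for both kinds of energy, and the harmonic frequencies come from that level; lower means further towards the negative; at 1.0 kcal/mol or less apart, two reaction energies are too close to call; the conditions behind a free energy are an ideal gas at 1 atm for each molecule, and 298.15 K; both reactions join two molecules into one; the entropy lost with the free motion of two molecules enters only the free energy, with a plus sign. The oxazol-2-yl member has a reaction energy of -81.4 kcal/mol in electronic energy, the methyl member one of -77.2 kcal/mol; the two differ by 4.2 kcal/mol, with the oxazol-2-yl member the lower. The reaction energies in free energy are -64.0 kcal/mol (the oxazol-2-yl member) and -60.2 kcal/mol (the methyl member): a difference of 3.8 kcal/mol, and the oxazol-2-yl member lies lower. On paper, the methyl member's reaction forwards and the oxazol-2-yl member's backwards add up to an exchange, whose energy is the methyl member's reaction energy less the oxazol-2-yl member's. On going from electronic energy to free energy the reaction energy of the oxazol-2-yl member shifts by +17.4 kcal/mol, the one of the methyl member by +17.0 kcal/mol; the difference between the two changes by 0.4 kcal/mol, from +4.2 kcal/mol to +3.8 kcal/mol. For 363 pairs from 281 reactions of the class, signs aside, the median is 16.9 kcal/mol for a reaction energy's shift and 0.3 kcal/mol for a difference's change, and 0.8 kcal/mol bounds the change in eight pairs out of ten; of 186 pairs with a lower member in electronic energy, that member is still the lower in free energy in 170, the other one in none, and the call is too close in 16; this pair is part of that count. For a pair of the class that was not counted, take the difference as it stands in electronic energy and use that value in free energy: eight pairs out of ten stay within 0.8 kcal/mol; in 170 of the 186 ranked pairs the lower member stays the same; single reaction energies are shifted at least twice as much, 16.9 kcal/mol against 0.3 kcal/mol in the median; whether the harmonic treatment is right in itself, these counts do not say. Held against that rule, this pair's difference changes by 0.4 kcal/mol, within the rule's 0.8 kcal/mol; the ranking is the same both times: the oxazol-2-yl member lies lower in electronic energy and in free energy.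

How often such an estimate holds was counted on some computed cases of the class; for further cases it may hold less often.

With the geometries unchanged, a better level, ωB97M-V/def2-TZVP, gives electronic reaction energies of -89.4 kcal/mol for the oxazol-2-yl member and -84.4 kcal/mol for the methyl member.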